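`C1CC1[N+:4](=[CH2:8])[O-:3].N#CC[CH:1]=[CH2:6]`

A cyclopropyl group sits on the nitrogen N4 and a cyanomethyl group sits on the alkene carbon C1 in the step `C1CC1[N+:4](=[CH2:8])[O-:3].N#CC[CH:1]=[CH2:6]>>N#CC[C@@H:1]1[CH2:8][N:4](C2CC2)[O:3][CH2:6]1`. As drawn, from left to right, this step is a 1,3-dipolar cycloaddition of a nitrone to an alkene.

What does each molecule on the left look like at its reacting atoms? In the nitrone, N4 has a formal positive charge, a double bond to the methylene carbon C8, and a single bond to O3, which has a formal negative charge. In the alkene, the double bond joins C1, which has one hydrogen, to the methylene end C6. The cyanomethyl group on C1 ends in the cyano group.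

What stands on the right? There is one molecule, `N#CC[C@H:1]1[CH2:6][O:3][N:4](C2CC2)[CH2:8]1`, with no formal charges. Its saturated five-membered ring runs through C1, C8, N4, O3 and C6. C1 is a stereocentre, drawn with one configuration.

Which bonds are new, and which are gone? Two bonds are new: C8-C1 forms between the nitrone's methylene carbon and the alkene carbon with the cyanomethyl group, and O3-C6 forms between the oxygen and the alkene's methylene end. No link between two atoms is gone. C8-N4 drops to a single bond, and C1-C6 drops to a single bond.

Reaction energies are differences between the separate, relaxed molecules of the two sides; the two levels differ in how the energy is computed, not in the structures: the geometries are those of B3LYP-D3(BJ)/def2-SVP; all energies are electronic energies in the gas phase. At B3LYP-D3(BJ)/def2-SVP this step's reaction energy is -30.3 kcal/mol; at B3LYP-D3(BJ)/def2-TZVP it is -24.3 kcal/mol, a shift of +6.0 kcal/mol. In this class, with 482 steps counted, the median shift is +7.3 kcal/mol and eight of ten fall between +6.2 kcal/mol and +8.4 kcal/mol; this step, one of those counted, lies under that span. Given a further step of the class, the estimate of the reaction energy at B3LYP-D3(BJ)/def2-TZVP is the value at B3LYP-D3(BJ)/def2-SVP plus 7.3 kcal/mol, give or take 1.1 kcal/mol, that span's farthest reach from its median; the margin is on the shift between the two levels alone, not on how accurate either level is. For this step the rule yields -30.3 kcal/mol plus 7.3 kcal/mol, that is -23.0 kcal/mol, where B3LYP-D3(BJ)/def2-TZVP gives -24.3 kcal/mol, a gap of 1.3 kcal/mol, outside the margin.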